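`C[CH2:9][OH:3].C1COC(C[CH:8]=[O:7])O1>>C[CH:9]=[O:3].C1COC(C[CH2:8][OH:7])O1`

`C[CH2:9][OH:3].Clc1cccc(C[CH:8]=[O:7])c1>>C[CH:9]=[O:3].Clc1cccc(C[CH2:8][OH:7])c1`

The pair shown is made of two reactions of a single class: from left to right as drawn, an uncatalysed transfer of two hydrogens from an alcohol to a carbonyl group each time.

Same in both, the 1,3-dioxolan-2-yl member and the 3-chlorophenyl member: the alcohol `C[CH2:9][OH:3]` stands on the left-hand side, the aldehyde `C[CH:9]=[O:3]` on the right-hand side. The other left-hand molecule is an aldehyde, `C1COC(C[CH:8]=[O:7])O1` in the 1,3-dioxolan-2-yl member and `Clc1cccc(C[CH:8]=[O:7])c1` in the 3-chlorophenyl member. On the right-hand side it is an alcohol, `C1COC(C[CH2:8][OH:7])O1` and `Clc1cccc(C[CH2:8][OH:7])c1` in that order. The labels run alike in both members. Two bonds form, H9-C8 and H3-O7, and two break, H9-C9 and O3-H3. C8-O7 drops to a single bond, and C9-O3 rises to a double bond.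

The one changed group: 1,3-dioxolan-2-yl in one member, 3-chlorophenyl in the other. The 1,3-dioxolan-2-yl group is a five-membered ring with two oxygens, joined through the carbon between them. The 3-chlorophenyl group is a six-membered carbon ring with chlorine meta to the point of attachment. The group stands on no atom whose bonds change, but on a neighbour of one. On both sides of each reaction it is bonded to the methylene carbon that carries C8, and that one carbon lies between the group and C8.

Reactants and products keep their gas-phase structures, and the solvent model is applied to these in a single-point calculation; for both members the reaction energy is taken between the separate, relaxed molecules of the two sides, right-hand side less left-hand side; the reaction energies compared are electronic ones, from the single level B3LYP-D3(BJ)/def2-SVP; reaction energies are ranked with their signs, the more negative being the lower, and not ranked at 1.0 kcal/mol or less apart.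

For the reaction energy in the gas phase the calculation returns -4.6 kcal/mol for the 1,3-dioxolan-2-yl member and -3.0 kcal/mol for the 3-chlorophenyl member: a difference of 1.6 kcal/mol, and the 1,3-dioxolan-2-yl member lies lower.

In a conductor-like polarizable continuum model of acetonitrile the 1,3-dioxolan-2-yl member shows a reaction energy of -3.8 kcal/mol, the 3-chlorophenyl member one of -2.7 kcal/mol; the 1,3-dioxolan-2-yl member's reaction energy is the lower of the two, by 1.1 kcal/mol.

The difference, the 3-chlorophenyl member's reaction energy less the 1,3-dioxolan-2-yl member's, is itself a reaction energy: that of a formal exchange, the 3-chlorophenyl member's reaction run forwards and the 1,3-dioxolan-2-yl member's run backwards.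

On going from the gas phase to the conductor-like model of acetonitrile the reaction energy of the 1,3-dioxolan-2-yl member shifts by +0.8 kcal/mol, the one of the 3-chlorophenyl member by +0.3 kcal/mol; that takes the difference from +1.6 kcal/mol to +1.1 kcal/mol: a change of 0.5 kcal/mol.

For this class the count runs over 242 pairs, which draw on 215 reactions: the median sizes are 0.8 kcal/mol for the shift of a reaction energy and 0.5 kcal/mol for the change of a difference; in eight pairs out of ten the change stays at 1.1 kcal/mol or less; a lower member is named in the gas phase in 153 pairs; in the conductor-like model of acetonitrile that member stays lower in 143, gives way in none, and the call is too close in 10; this pair was itself counted.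

For a pair of the class that was not counted, the difference in the conductor-like model of acetonitrile can be put equal to the one in the gas phase, a rule that is off by 1.1 kcal/mol or less eight times out of ten; in 143 of the 153 ranked pairs the lower member stays the same; single reaction energies are shifted more, but less than twice as much: 0.8 kcal/mol against 0.5 kcal/mol in the median; the counts compare one setting with the other and give no verdict on the continuum model.

For this pair the rule is off by 0.5 kcal/mol, a miss within the 1.1 kcal/mol that covers eight pairs in ten; and the 1,3-dioxolan-2-yl member keeps the lower reaction energy from the gas phase to the conductor-like model of acetonitrile.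

How often such an estimate holds was counted on some computed cases of the class; for further cases it may hold less often.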